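In `[CH2:9]=[C:6]([CH2:8][O:5][C:7]#[N:4])[Si](C)(C)C` the trimethylsilyl group sits on C6, the central carbon of the allyl unit. C6 carries a double bond to the methylene end C9 and a single bond to the methylene carbon C8. C8 bears O5, and O5 carries the cyano group of C7 and N4. On the way to `[CH2:8]=[C:6]([CH2:9][N:4]=[C:7]=[O:5])[Si](C)(C)C`, N4-C9 forms and O5-C8 breaks. C7-O5 and C8-C6 rise to double bonds, C6-C9 drops to a single bond, and N4-C7 drops to a double bond, which leaves an isocyanate group on C9. At the transition state the reacting atoms form a ring of six atoms.

From the structures one would expect a sigmatropic shift. The forecaster reasoned that the oxygen-carbon bond of the cyanate was weak. It expected the silyl group on C6 to ease the shift, because positive charge on the adjacent carbons should be stabilised. The forecaster argued that the isocyanate should be much more stable than the cyanate, owing to its strong carbon-oxygen double bond. The forecaster concluded that the step would be easy and strongly downhill.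

How high is the saddle point? The level is ωB97M-V/def2-TZVP//B3LYP-D3(BJ)/def2-SVP in the gas phase and the energies are given in electronic energy, unless something else is named; a barrier is counted from the reactant at its lowest located minimum. For this shift the calculation gives a barrier in electronic energy above the reactant at its lowest located minimum at ωB97M-V/def2-TZVP//B3LYP-D3(BJ)/def2-SVP in the gas phase that comes to 19.3 kcal/mol. The blind forecast of 23.0 kcal/mol for the barrier in electronic energy above the reactant at its lowest located minimum at ωB97M-V/def2-TZVP//B3LYP-D3(BJ)/def2-SVP in the gas phase lies 3.7 kcal/mol over the calculated value. The reaction as a whole comes with a reaction energy in electronic energy between the separate, relaxed molecules of the two sides at ωB97M-V/def2-TZVP//B3LYP-D3(BJ)/def2-SVP in the gas phase that comes to -25.5 kcal/mol. For the energy of the whole step, the blind forecast of -22.0 kcal/mol for the reaction energy in electronic energy between the separate, relaxed molecules of the two sides at ωB97M-V/def2-TZVP//B3LYP-D3(BJ)/def2-SVP in the gas phase lies 3.5 kcal/mol over the calculated value.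

One and the same saddle point can be quoted as several numbers. With the saddle point and the minima on both sides kept as optimised at B3LYP-D3(BJ)/def2-SVP, the barrier in electronic energy above the reactant at its lowest located minimum in the gas phase comes to 15.2 kcal/mol at B3LYP-D3(BJ)/def2-SVP, 15.9 kcal/mol at B3LYP/6-31G(d), 13.9 kcal/mol at B3LYP-D3(BJ)/6-31G(d), 16.2 kcal/mol at PBE0-D3(BJ)/def2-TZVP and 19.3 kcal/mol at ωB97M-V/def2-TZVP. Set against the level of the geometries, the first comparison runs as follows: in electronic energy in the gas phase, the change from B3LYP-D3(BJ)/def2-SVP to B3LYP/6-31G(d)//B3LYP-D3(BJ)/def2-SVP moves the barrier, counted from the reactant at its lowest located minimum, by 0.8 kcal/mol, which counts as about the same. In a second comparison, in electronic energy in the gas phase, the change from B3LYP-D3(BJ)/def2-SVP to B3LYP-D3(BJ)/6-31G(d)//B3LYP-D3(BJ)/def2-SVP lowers the barrier, counted from the reactant at its lowest located minimum, by 1.2 kcal/mol.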